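Around the reacting atoms of `[CH:2]#[N+:3][NH-:6].C[C:9](CO)=[CH2:1]>>C[C@:9]1(CO)[CH:2]=[N:3][NH:6][CH2:1]1`, hydrogen is all that C2, N6 and C1 carry, while C9 bears a methyl group and a hydroxymethyl group. The step drawn here, read from left to right, is a 1,3-dipolar cycloaddition of a nitrile imine to an alkene. In the nitrile imine, C2 is triple-bonded to N3, and N3 is singly bonded to N6; N3 has the formal positive charge and N6 the formal negative one. The alkene has its double bond between C9 and C1, and its hydroxyl group makes it an alcohol as well. The product is a single neutral molecule built on a ring of five atoms, three carbons and two nitrogens. Two bonds form, C2-C9 and N6-C1, and they close that ring. C9-C1 drops to a single bond, and C2-N3, triple on the left, is a double bond on the right. C9 now has four different neighbours and is drawn with one fixed configuration. The geometries come from B3LYP-D3(BJ)/def2-SVP and stay the same at both levels; electronic energies in the gas phase are used throughout; a reaction energy is the difference between the separate, relaxed molecules of the two sides. For this step the calculation gives a reaction energy of -56.2 kcal/mol at B3LYP/def2-SVP and of -62.3 kcal/mol at B3LYP-D3(BJ)/def2-SVP; the shift is -6.1 kcal/mol. For this class (323 counted steps), shifts run from -9.2 kcal/mol to -5.6 kcal/mol in eight cases of ten, with a median of -7.1 kcal/mol; this step, one of those counted, lies inside that span. With a further step of this class in hand, the class's rule gives its reaction energy at B3LYP-D3(BJ)/def2-SVP as the one at B3LYP/def2-SVP less 7.1 kcal/mol, give or take 2.1 kcal/mol (how far the span above reaches from its median); that margin is on the change of level alone. This step by the rule: -56.2 kcal/mol less 7.1 kcal/mol comes to -63.3 kcal/mol; the calculation at B3LYP-D3(BJ)/def2-SVP has -62.3 kcal/mol; 1.0 kcal/mol apart, inside the margin.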